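`FC(F)(F)c1cccc(/[CH:5]=[CH:7]/[CH2:3][Si:4](F)(F)F)c1>>FC(F)(F)c1cccc([C@@H:5]([CH:7]=[CH2:3])[Si:4](F)(F)F)c1`

`C/[CH:5]=[CH:7]/[CH2:3][Si:4](F)(F)F>>C[C@H:5]([CH:7]=[CH2:3])[Si:4](F)(F)F`

The pair shown is made of two reactions of a single class: from left to right as drawn, a 1,3-silyl shift of an allylsilane each time.

Both the 3-(trifluoromethyl)phenyl member and the methyl member are built on the same three-carbon chain, C3, C7 and C5, and carry the same trifluorosilyl group, whose silicon atom is Si4. On the left-hand side of each reaction, Si4 is bonded to C3, a methylene carbon; C3 is singly bonded to C7, and C7 is joined to C5 by a double bond. On the right-hand side, Si4 is bonded to C5, and C3 is the methylene end of a terminal vinyl unit. The new bond is Si4-C5, and Si4-C3 is lost. C3-C7 rises to a double bond, and C7-C5 drops to a single bond. C5 on the right-hand side is a saturated carbon bearing Si4, C7, one hydrogen and the varied group, and each reaction draws it as a single stereocentre. The one group that is changed stands directly on C5, an atom whose bonds change: on an alkene carbon on the left-hand side, on the silicon-bearing carbon on the right-hand side. In the 3-(trifluoromethyl)phenyl member, C5 is bound to a carbon of a benzene ring, and the trifluoromethyl group sits at the ring position meta to that carbon, outside the atoms whose bonds change. In the methyl member, C5 is bound to a methyl group.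

Which member has the lower, that is the more negative, reaction energy is said only for differences above 1.0 kcal/mol; the four numbers rest on the structures optimised at B3LYP-D3(BJ)/def2-SVP, on which the harmonic frequencies are computed at the same level; the level B3LYP-D3(BJ)/def2-SVP and the gas phase are common to the four reaction energies; one definition serves both members: right-hand side less left-hand side, taken between the reactant and the product, each at its lowest located minimum; a molecule's zero-point-corrected energy takes in, beside the electronic energy, the energy that its harmonic vibrations keep at absolute zero. The 3-(trifluoromethyl)phenyl member's reaction energy in electronic energy amounts to 6.0 kcal/mol, the methyl member's to 3.6 kcal/mol; the methyl member's reaction energy is the lower of the two, by 2.4 kcal/mol. For the reaction energy in the zero-point-corrected energy the calculation returns 5.8 kcal/mol for the 3-(trifluoromethyl)phenyl member and 3.8 kcal/mol for the methyl member; the difference comes to 2.0 kcal/mol, and the lower value belongs to the methyl member. Subtracting the 3-(trifluoromethyl)phenyl member's reaction energy from the methyl member's gives the energy of a formal exchange: the methyl member's reaction forwards, the 3-(trifluoromethyl)phenyl member's backwards. Between electronic energy and the zero-point-corrected energy the shifts in reaction energy are -0.2 kcal/mol for the 3-(trifluoromethyl)phenyl member, +0.2 kcal/mol for the methyl member: the difference goes from -2.4 kcal/mol to -2.0 kcal/mol, a change of 0.4 kcal/mol. The count for this class covers 241 pairs built from 183 reactions: signs aside, the median is 0.2 kcal/mol for a reaction energy's shift and 0.2 kcal/mol for a difference's change, and 0.3 kcal/mol bounds the change in eight pairs out of ten; 133 pairs can be ranked in electronic energy, and in the zero-point-corrected energy the ranking is unchanged in 120, reversed in none and lost, as too close, in 13; this pair is part of that count. If a further pair from the class is to be judged, take the difference as it stands in electronic energy and use that value in the zero-point-corrected energy: eight pairs out of ten stay within 0.3 kcal/mol; in 120 of the 133 ranked pairs the lower member stays the same; for a single reaction energy the median shift, 0.2 kcal/mol, is not above the 0.2 kcal/mol by which a difference changes; whether the harmonic treatment is right in itself, these counts do not say. Carried over unchanged, this pair's difference would be off by 0.4 kcal/mol, outside the 0.3 kcal/mol allowed; the methyl member stays the lower member, in electronic energy and in the zero-point-corrected energy.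

How often such an estimate holds was counted on some computed cases of the class; for further cases it may hold less often.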